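In `CC(=O)[N-:6][N+:3](C)=[CH2:2].CNC(=O)[CH:9]=[CH2:7]>>CNC(=O)[C@@H:9]1[CH2:2][N:3](C)[N:6](C(C)=O)[CH2:7]1` the bonds C2-C9 and N6-C7 have to form, and C2-N3 and C9-C7 each drop to a single bond. The step drawn here, read from left to right, is a 1,3-dipolar cycloaddition of an azomethine imine to an alkene.

The azomethine imine, `[CH2:2]=[N+:3](C)[N-:6]C(C)=O`, offers a chain of three heavy atoms, C2, N3 and N6, and it reacts at the two ends of that chain. C2 is a methylene end, joined to N3 by a double bond. N3 carries a methyl group and the formal positive charge. N6 is joined to N3 by a single bond; it carries the formal negative charge and an acetyl group, attached through the carbonyl carbon. The alkene, `[CH2:7]=[CH:9]C(=O)NC`, reacts at C7 and C9, the two atoms of its double bond. C7 is a terminal methylene carbon with two hydrogens. C9 bears one hydrogen and an amide group, attached through the carbonyl carbon, and the amide nitrogen carries one hydrogen and a methyl group. The new bond C2-C9 therefore joins the methylene end of the azomethine imine to the substituted alkene carbon, and the new bond N6-C7 joins the acetyl-bearing nitrogen to the terminal alkene carbon. The product, `CNC(=O)[C@@H:9]1[CH2:2][N:3](C)[N:6](C(C)=O)[CH2:7]1`, contains a new five-membered ring made up of C9, C2, N3, N6 and C7, with two adjacent nitrogen atoms and no formal charges. In this ring N3 bears the methyl group, N6 the acetyl group, and C9, drawn as a stereocentre, the amide group.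

Geometries from B3LYP-D3(BJ)/def2-SVP; on them electronic energies in the gas phase, barriers from the separated molecules. This step's numbers are for its exo transition state. This step's barrier reads 8.6 kcal/mol at M06-2X/def2-TZVP and 8.4 kcal/mol at ωB97M-V/def2-TZVP, a move by -0.2 kcal/mol. That move has a median of -0.2 kcal/mol in its class (95 steps computed alike) and runs from -0.7 kcal/mol to +0.1 kcal/mol in eight of ten: this step lies inside that span. Between M06-2X/def2-TZVP and ωB97M-V/def2-TZVP the class's median move is small, -0.2 kcal/mol: on a next step of this class computed alike it is the allowance that counts: 0.5 kcal/mol around the barrier at M06-2X/def2-TZVP with the median added, as in eight of ten or more of these steps. Held against this step: the sum, 8.4 kcal/mol, lies 0.0 kcal/mol from the barrier at ωB97M-V/def2-TZVP, 8.4 kcal/mol: inside the allowance.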